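The question: for `C/[CH:1]=[CH:2]/[CH:3]=[CH:7]/C.CCC[CH:6]=[O:9]>>CCC[C@H:6]1[C@@H:1](C)[CH:2]=[CH:3][C@@H:7](C)[O:9]1`, how high is the barrier at each level of theory, and how far does each level stand from the level that supplied the geometries?

The new bonds C1-C6 and C7-O9 have to form. C1-C2 drops to a single bond, C3-C7 drops to a single bond, C6-O9 drops to a single bond, and C2-C3 rises to a double bond. As drawn, from left to right, this step is a hetero-Diels-Alder reaction of a diene with a heterodienophile.

The saddle point and the minima on both sides were optimised at B3LYP-D3(BJ)/def2-SVP, and every other level is a single point on those geometries. At the saddle point the reacting atoms form a ring of six atoms, and the shape is endo. Two things are open. What barrier does each level give? How far does each single point stand from the geometry's own level?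

The setting, unless another is named: electronic energy, B3LYP-D3(BJ)/def2-SVP, the gas phase, with a barrier measured from the separated molecules. The answer starts from a barrier of 19.8 kcal/mol in electronic energy above the separated molecules at B3LYP-D3(BJ)/def2-SVP in the gas phase. The first single point brings a barrier of 28.3 kcal/mol in electronic energy above the separated molecules at B3LYP/6-31G(d)//B3LYP-D3(BJ)/def2-SVP in the gas phase. The second brings a barrier of 17.9 kcal/mol in electronic energy above the separated molecules at PBE0-D3(BJ)/def2-SVP//B3LYP-D3(BJ)/def2-SVP in the gas phase. The third gives a barrier of 23.1 kcal/mol in electronic energy above the separated molecules at M06-2X/6-311+G(d,p)//B3LYP-D3(BJ)/def2-SVP in the gas phase. The fourth gives a barrier of 24.2 kcal/mol in electronic energy above the separated molecules at ωB97X-D/6-311+G(d,p)//B3LYP-D3(BJ)/def2-SVP in the gas phase.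

Now the reaction energies, in the same order of levels. The geometry's own level yields a reaction energy of -24.0 kcal/mol in electronic energy between the separate, relaxed molecules of the two sides at B3LYP-D3(BJ)/def2-SVP in the gas phase. The first single point brings a reaction energy of -15.6 kcal/mol in electronic energy between the separate, relaxed molecules of the two sides at B3LYP/6-31G(d)//B3LYP-D3(BJ)/def2-SVP in the gas phase. The second brings a reaction energy of -31.8 kcal/mol in electronic energy between the separate, relaxed molecules of the two sides at PBE0-D3(BJ)/def2-SVP//B3LYP-D3(BJ)/def2-SVP in the gas phase. The third gives a reaction energy of -27.2 kcal/mol in electronic energy between the separate, relaxed molecules of the two sides at M06-2X/6-311+G(d,p)//B3LYP-D3(BJ)/def2-SVP in the gas phase. The fourth gives a reaction energy of -25.2 kcal/mol in electronic energy between the separate, relaxed molecules of the two sides at ωB97X-D/6-311+G(d,p)//B3LYP-D3(BJ)/def2-SVP in the gas phase.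

That leaves the shifts of the barrier, level by level. Set against B3LYP-D3(BJ)/def2-SVP, B3LYP/6-31G(d)//B3LYP-D3(BJ)/def2-SVP raises the barrier, counted from the separated molecules, by 8.5 kcal/mol; both barriers are in electronic energy in the gas phase. For the second single point, set against B3LYP-D3(BJ)/def2-SVP, PBE0-D3(BJ)/def2-SVP//B3LYP-D3(BJ)/def2-SVP lowers the barrier, counted from the separated molecules, by 1.9 kcal/mol; both barriers are in electronic energy in the gas phase. For the third, set against B3LYP-D3(BJ)/def2-SVP, M06-2X/6-311+G(d,p)//B3LYP-D3(BJ)/def2-SVP raises the barrier, counted from the separated molecules, by 3.3 kcal/mol; both barriers are in electronic energy in the gas phase. For the fourth, set against B3LYP-D3(BJ)/def2-SVP, ωB97X-D/6-311+G(d,p)//B3LYP-D3(BJ)/def2-SVP raises the barrier, counted from the separated molecules, by 4.4 kcal/mol; both barriers are in electronic energy in the gas phase.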